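`Brc1ccc[c:5]([N:4]=[N+:6]=[N-:9])[n:1]1`

On C5 of a pyridine ring sits an azide group, and right beside C5 stands the ring nitrogen N1: `Brc1ccc[c:5]([N:4]=[N+:6]=[N-:9])[n:1]1>>Brc1ccc[c:5]2[n:4][n:6][n:9][n:1]12`. The step drawn here, read from left to right, is an azide-tetrazole ring closure.

What else is attached at the reacting atoms? The azide is a chain of three nitrogens: N4 on C5, then N6 with a formal positive charge, then N9 at the end with a formal negative charge. N1 has two ring carbons as neighbours, C5 and a carbon that carries a bromine atom.

Which bond is new? N1-N9 forms, joining the ring nitrogen to the end of the chain.

What becomes of the link between the chain and the ring? C5-N4, drawn single in the azide, gains double-bond character in the product.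

What does the product look like? It is drawn as two fused rings: the six-membered ring of the reactant and a new five-membered ring of C5, N4, N6, N9 and N1. N1 now has three neighbours, C5, N9 and the bromine-bearing carbon, and the product carries no formal charges.

Every structure stays as optimised in the gas phase; a solvent model changes the energy alone; all barriers rest on electronic energies from B3LYP-D3(BJ)/def2-SVP; each barrier stands above the reactant at its lowest located minimum. From the gas phase to a conductor-like polarizable continuum model of toluene this step's barrier goes from 22.7 kcal/mol to 22.2 kcal/mol: a change of -0.5 kcal/mol. Taking the 414 counted steps of the class together, the shifts centre on a median of -0.6 kcal/mol, with eight of ten inside -0.9 kcal/mol to -0.2 kcal/mol; this step is one of the counted; it lies within that span. Turning to a further step of this class, the estimate of the barrier in the conductor-like model of toluene is the value in the gas phase less 0.6 kcal/mol, in most cases within 0.4 kcal/mol (so far does the span reach from its median); that margin is on the change of medium alone; the margin of this class is larger than half of its median shift (0.4 kcal/mol against 0.6 kcal/mol): in eight of ten counted steps the barrier shifts the same way, by -0.9 kcal/mol at one end and -0.2 kcal/mol at the other. This step's barrier by the rule is 22.7 kcal/mol less 0.6 kcal/mol, which is 22.1 kcal/mol, and the calculation in the conductor-like model of toluene has 22.2 kcal/mol; the gap, 0.1 kcal/mol, lies inside the margin; the barrier in the gas phase, left as it is, lies 0.5 kcal/mol from the value computed in the conductor-like model of toluene.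

How often such an estimate holds was counted on some computed cases of the class; for further cases it may hold less often.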